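In `c1cc(O[CH2:1]C(=O)N)c(cc1/C=C1\SC(NC1=O)=S)OC.O=C1[N:8](C(=O)c2ccccc12)[O:6]>>C1(NC(/C(=C/c2ccc(O[CH:1]C(=O)N)c(c2)OC)S1)=O)=S.C1(=O)[N:8](C(c2c1cccc2)=O)[OH:6]`, C1 is a methylene carbon: it bears H1, an ether oxygen that ties it to the aryl ring, and the carbonyl carbon of an amide. In the phthalimide oxyl, O6 is bonded to N8, the ring nitrogen, and two carbonyl groups flank N8.

Which bonds have to change? C1-H1 breaks and H1-O6 forms.

As drawn, the step is a hydrogen atom transfer to the phthalimide N-oxyl radical.

What do these groups suggest about the transition state and the barrier? The forecaster saw the drawings, the bonds that change, the method and what was asked, but no number. The forecaster reasoned that the ether oxygen would donate a lone pair to the developing radical at C1 and that the amide carbonyl would delocalise it. It judged that the carbon-hydrogen bond should be clearly weakened compared with a simple ether. The forecaster argued that the oxyl radical would be electrophilic and that the neighbouring donor oxygen should give some polar stabilisation. It reasoned that the intrinsic barrier would be moderate, since the nitrogen would stabilise the oxyl oxygen. The forecaster expected the loss of zero-point energy in the stretching mode to lower the barrier further.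

For the geometry, the new oxygen-hydrogen bond was expected to be close in strength to the bond lost at C1. The hydrogen would then lie near the midpoint in bond order. It reasoned that an oxygen-hydrogen bond would be intrinsically shorter, so H1-O6 should be the shorter distance.

How long are the two bonds at the saddle point? Two lengths frame the question: the computation gives C1-H1 of length 1.09 Å at the reactant end of the path and H1-O6 at 0.98 Å at the path's end. The optimised saddle point has lengths of 1.23 Å for H1-O6 and 1.32 Å for C1-H1 at the saddle.

The guess of 1.21 Å for H1-O6 ended up 0.02 Å too short.

The forecast of 1.30 Å for C1-H1 came out 0.02 Å too short.

What happens next to the reacting oxygen? The bond N8-O6 appears with an N8-O6 separation of 1.25 Å at the reactant end of the path, N8-O6 at 1.32 Å at the saddle point and N8-O6 at 1.36 Å at the end of the path.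

What is the barrier? The zero is the complex of both partners, in gas-phase free energy (298 K, 1 atm, low modes treated after Grimme).

The source of both energies and geometries is a neural network potential, OrbMol v2. The potential mimics ωB97M-V/def2-TZVPD. The electronic energies were corrected by a small network trained on similar steps at the potential's target DFT level.

For this hydrogen transfer the calculation gives a barrier that comes to 22.6 kcal/mol. The start is one located arrangement of the partners, in one conformer, which need not be the lowest.

The blind forecast of 13.0 kcal/mol for the barrier came out 9.6 kcal/mol too low.

Where does the step finish? The two sides differ by a 5.5 kcal/mol reaction energy from one end of the path to the other, where the products lie together as one complex. At this level, and measured between the complexes, the step is more uphill than the forecast of similar bond strengths implied. A hydrogen bond that is not drawn joins the former H1 to a bridging oxygen (four bonds from C1) at the end. A hydrogen bond that is not drawn joins a hydrogen on nitrogen that stays on its atom to a carbonyl oxygen (two bonds from N8) at all three points. Thermal terms come from the potential without the correction.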